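`[F:1][C:8][F:9].O=[N+]([O-])c1cccc([C:6]#[C:5]c2ccccc2)c1`

The question is what replacing the 3-nitrophenyl group on C6 by a phenoxy group does to the addition of difluorocarbene across a triple bond.

In both reactions the carbene carbon C8 bears F1 and F9, and the alkyne is C6-C5. C5 carries a phenyl ring in both members. In the 3-nitrophenyl member a ring carbon is joined directly to C6, and in the phenoxy member an oxygen links C6 to a phenyl ring. The group that differs therefore stands directly on an atom that gains a bond. As labelled, the two reactions are `[F:1][C:8][F:9].O=[N+]([O-])c1cccc([C:6]#[C:5]c2ccccc2)c1>>O=[N+]([O-])c1cccc([C:6]2=[C:5](c3ccccc3)[C@:8]2([F:1])[F:9])c1` and `[F:1][C:8][F:9].c1ccc(O[C:6]#[C:5]c2ccccc2)cc1>>c1ccc(O[C:6]2=[C:5](c3ccccc3)[C@@:8]2([F:1])[F:9])cc1`. C8-C6 and C8-C5 form, and C6-C5 drops to a double bond as drawn. The product carries a three-membered ring.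

The forecaster reasoned that difluorocarbene would act as an electrophile, taking electrons from the alkyne pi bond into the empty orbital on C8. It reasoned that anything making those electrons more available should lower the barrier. The forecaster expected the oxygen of the phenoxy group to donate its lone pair straight into the triple bond. The forecaster expected the nitro group to drain density out of the triple bond through its ring. The forecaster concluded that the phenoxy member would have the lower barrier, and it thought the gap could be given as a figure.

Unless something else is named, an energy here is an electronic energy at ωB97M-V/def2-TZVP on geometries from B3LYP-D3(BJ)/def2-SVP in the gas phase, and a barrier is counted from the separated molecules. The blind forecast that the phenoxy member would have the lower barrier holds: the barrier in electronic energy above the separated molecules at ωB97M-V/def2-TZVP//B3LYP-D3(BJ)/def2-SVP in the gas phase for the phenoxy member, 2.6 kcal/mol, is lower than that for the 3-nitrophenyl member, 6.4 kcal/mol. On the size of the gap, the blind forecast of 5.0 kcal/mol for the gap by which the phenoxy member would lie below the other, both barriers taken in electronic energy above the separated molecules at ωB97M-V/def2-TZVP//B3LYP-D3(BJ)/def2-SVP in the gas phase, came out 1.2 kcal/mol too large, which counts as a hit. Going from the 3-nitrophenyl member to the phenoxy member, the barrier in electronic energy above the separated molecules at ωB97M-V/def2-TZVP//B3LYP-D3(BJ)/def2-SVP in the gas phase of the phenoxy member lies 3.8 kcal/mol below that of the 3-nitrophenyl member.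

Now to the transition states. Charges are IAO charges and bond orders are Wiberg bond orders in the IAO basis, at B3LYP-D3(BJ)/def2-SVP. In the calculation, the transition state is early in both members.

The group that differs stands on C6. The next bond to ask about is C8-C6. The share of its change in bond order that C8-C6 has made at the transition state of the phenoxy member, 24%, is smaller than that at the transition state of the 3-nitrophenyl member, 31%. The other forming bond is C8-C5. The two members are about the same in the share of its change in bond order that C8-C5 has made and the charge on C8, all at the transition state.

At the end of the step, the reaction energy in electronic energy between the separate, relaxed molecules of the two sides at ωB97M-V/def2-TZVP//B3LYP-D3(BJ)/def2-SVP in the gas phase for the phenoxy member, -58.9 kcal/mol, is lower than that for the 3-nitrophenyl member, -51.7 kcal/mol. For comparison, the barrier in electronic energy above the separated molecules at B3LYP-D3(BJ)/def2-SVP in the gas phase for the 3-nitrophenyl member, 0.5 kcal/mol, is higher than that for the phenoxy member, -2.7 kcal/mol.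

Back at the transition states, the alkyne carbons remain to be looked at. At C6, the atom that bears the group that differs, the charge on C6 at the transition state of the phenoxy member, 0.16 e, is more positive than that at the transition state of the 3-nitrophenyl member, -0.02 e. At C5, the atom that bears the phenyl ring, the charge on C5 at the transition state of the 3-nitrophenyl member, 0.01 e, is more positive than that at the transition state of the phenoxy member, -0.08 e.

Does the charge on C5 at the transition state go along with the barrier?

In this pair the lower barrier in electronic energy above the separated molecules at ωB97M-V/def2-TZVP//B3LYP-D3(BJ)/def2-SVP in the gas phase goes with the more negative charge on C5 at the transition state.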